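Bonds to track in `CO[C:8]#[CH:1].CCO[BH:5]OCC>>CCO[B:5](OCC)/[CH:1]=[CH:8]/OC`: C1-B5 and C8-H5 form, B5-H5 breaks. C1 is the terminal alkyne carbon and carries its own hydrogen; C8 carries the methoxy group. B5 starts with two ethoxy groups and H5 on it. C1-C8 is drawn triple on the left and double on the right. Reading the product side, boron has landed on the terminal carbon, and H5 on the carbon with the methoxy group. As drawn, from left to right, this step is a hydroboration of an alkyne by a free monomeric borane, boron and hydrogen adding to one side over four centres.

Note to self, the open questions. There is one saddle point here, so what exactly is "the barrier" of this step? How high does it come out in each kind of energy, and how far apart do the numbers stand when the method changes while the structures stay put?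

Energies are given in electronic energy at ωB97M-V/def2-TZVP//B3LYP-D3(BJ)/def2-SVP in the gas phase, unless something else is named, and a barrier is counted from the separated molecules. The reference number for these notes is a 26.3 kcal/mol barrier in electronic energy above the separated molecules at ωB97M-V/def2-TZVP//B3LYP-D3(BJ)/def2-SVP in the gas phase.

Now walk through the kinds of energy one at a time, same saddle point throughout. Next comes a 26.4 kcal/mol barrier in electronic energy with zero-point energy above the separated molecules at ωB97M-V/def2-TZVP//B3LYP-D3(BJ)/def2-SVP in the gas phase. After that stands a 25.7 kcal/mol barrier in enthalpy above the separated molecules at ωB97M-V/def2-TZVP//B3LYP-D3(BJ)/def2-SVP in the gas phase. The free energy of activation is the free-energy difference between the saddle point and the starting molecules, the quantity that enters a rate expression. The walk continues with a 38.9 kcal/mol barrier in free energy (harmonic, 1 atm) above the separated molecules at ωB97M-V/def2-TZVP//B3LYP-D3(BJ)/def2-SVP in the gas phase. Changing the treatment of the low modes gives a 39.4 kcal/mol barrier in free energy (low modes after Grimme, 1 atm) above the separated molecules at ωB97M-V/def2-TZVP//B3LYP-D3(BJ)/def2-SVP in the gas phase. Changing the standard state gives a 37.0 kcal/mol barrier in free energy (harmonic, 1 M) above the separated molecules at ωB97M-V/def2-TZVP//B3LYP-D3(BJ)/def2-SVP in the gas phase. With both changes in place, the entry is a 37.5 kcal/mol barrier in free energy (low modes after Grimme, 1 M) above the separated molecules at ωB97M-V/def2-TZVP//B3LYP-D3(BJ)/def2-SVP in the gas phase.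

It helps to keep the same moves as shifts on the geometry's own functional. Going from electronic energy to electronic energy with zero-point energy at B3LYP-D3(BJ)/def2-SVP in the gas phase moves the barrier, counted from the separated molecules, by 0.1 kcal/mol, which counts as about the same. Going from electronic energy to enthalpy at B3LYP-D3(BJ)/def2-SVP in the gas phase moves the barrier, counted from the separated molecules, by 0.6 kcal/mol, which counts as about the same. Going from electronic energy to free energy (harmonic, 1 M) at B3LYP-D3(BJ)/def2-SVP in the gas phase raises the barrier, counted from the separated molecules, by 10.7 kcal/mol.

Next question: how much of the number belongs to the method? Hold the geometries fixed and change only the energy evaluation. Keeping the structures of the saddle point and of the minima on both sides as B3LYP-D3(BJ)/def2-SVP gave them, the barrier in electronic energy above the separated molecules in the gas phase is 24.0 kcal/mol at B3LYP-D3(BJ)/def2-SVP, 31.2 kcal/mol at B3LYP/6-31G(d), 26.4 kcal/mol at ωB97X-D/6-311+G(d,p), 22.9 kcal/mol at ωB97X-D/def2-SVP and 26.3 kcal/mol at ωB97M-V/def2-TZVP. Now pair each with the starting method, one at a time. For the oldest pairing in my notes, in electronic energy in the gas phase, the change from B3LYP-D3(BJ)/def2-SVP to B3LYP/6-31G(d)//B3LYP-D3(BJ)/def2-SVP raises the barrier, counted from the separated molecules, by 7.2 kcal/mol. The second pairing is this one: in electronic energy in the gas phase, the change from B3LYP-D3(BJ)/def2-SVP to ωB97X-D/6-311+G(d,p)//B3LYP-D3(BJ)/def2-SVP raises the barrier, counted from the separated molecules, by 2.4 kcal/mol. One pairing completes the set, and in electronic energy in the gas phase, the change from B3LYP-D3(BJ)/def2-SVP to ωB97X-D/def2-SVP//B3LYP-D3(BJ)/def2-SVP lowers the barrier, counted from the separated molecules, by 1.1 kcal/mol.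

Last, where the step leads. The path has a reaction energy of -56.9 kcal/mol in electronic energy between the minima at the two ends of the path at B3LYP-D3(BJ)/def2-SVP in the gas phase. The step shows a reaction energy of -55.6 kcal/mol in electronic energy between the minima at the two ends of the path at ωB97M-V/def2-TZVP//B3LYP-D3(BJ)/def2-SVP in the gas phase.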